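On seeing the structures, the forecaster thought of a dipole adding across a double bond. The reaction as drawn is `[N-:7]=[N+:1]=[O:8].CC(=O)O[CH:9]=[C:5](C)C>>CC(=O)O[C@@H:9]1[N:7]=[N:1][O:8][C:5]1(C)C`, and partner A is `[N-:7]=[N+:1]=[O:8]`, which bears N1, N7 and O8, and partner B is `CC(=O)O[CH:9]=[C:5](C)C`, which bears C5 and C9. O8-C5 forms and N7-C9 forms, which closes a five-membered ring in the product `CC(=O)O[C@@H]1N=NOC1(C)C`.

The forecaster reasoned that partner A is a reluctant dipole whose bending at the central nitrogen should cost energy. It thought that the ester oxygen pushes electron density onto the carbon bearing the two methyl groups, and it thought that the terminal nitrogen is the electrophilic end of the dipole. The forecaster judged the orientation asked about to be the mismatched one, so the barrier should lie at the upper end of what it pictured for additions of this kind. The forecaster expected the bond to nitrogen to be the shorter of the two new contacts at the saddle point. The oxygen was expected to stay further from its carbon, since the forecaster thought it the less polarizable terminus. The forecaster guessed that the saddle point would sit midway along the path.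

What has to be known first? The geometry of the saddle point, where the reacting atoms form a ring of five atoms. How close has the oxygen come to its carbon? The optimised structure has an O8-C5 distance of 2.12 Å at the transition state, against an O8-C5 distance of 1.46 Å at the product end of the path. The blind forecast of 2.35 Å for O8-C5 at the transition state was 0.23 Å too long. And the nitrogen end? There the calculation finds an N7-C9 distance of 2.02 Å, which compares with an N7-C9 distance of 1.47 Å at the product end of the path. On this second contact, the blind forecast of 2.05 Å for N7-C9 at the transition state was 0.03 Å too long, which counts as a hit.

Distances alone do not tell how much bonding is there, and that question needs a definition: by bond order is meant the Wiberg bond order in the IAO basis, by charge the IAO charge, at B3LYP-D3(BJ)/def2-SVP. With that settled, the saddle point shows an O8-C5 bond order of 0.30 at the transition state and an N7-C9 bond order of 0.42. Where does that put the pair on the way from nothing to a full bond? Computed over both, the two forming bonds have made 39% of their change in bond order on average. As to the place of the saddle point on the path, the blind forecast that the transition state would be central does not hold: the saddle point is early.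

What does it cost to bring each partner into the shape it has there? Before any energy the convention must be fixed: unless something else is named, an energy here is an electronic energy at ωB97M-V/def2-TZVP on geometries from B3LYP-D3(BJ)/def2-SVP in the gas phase, and a barrier is counted from the complex of the two partners. Split into its parts, the 35.7 kcal/mol of electronic energy to distort partner A, the 11.1 kcal/mol of electronic energy to distort partner B and the electronic interaction energy of -22.0 kcal/mol between them add up to the barrier of 24.8 kcal/mol in electronic energy above the separated molecules at B3LYP-D3(BJ)/def2-SVP in the gas phase.

How high is the climb when it is counted from the complex? In the calculation the step has a barrier of 33.5 kcal/mol in electronic energy above the complex of the two partners at ωB97M-V/def2-TZVP//B3LYP-D3(BJ)/def2-SVP in the gas phase. The blind forecast of 29.0 kcal/mol for the barrier in electronic energy above the complex of the two partners at ωB97M-V/def2-TZVP//B3LYP-D3(BJ)/def2-SVP in the gas phase was 4.5 kcal/mol too low.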